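Bonds to make and break, read off `C[C:7](=[O:4])[N:2](C)[SiH2:3]CC#N>>C/[C:7]([O:4][SiH2:3]CC#N)=[N:2]\C`: Si3-O4 forms and Si3-N2 breaks. As drawn, from left to right, this step is a 1,3-shift of a silyl group from nitrogen to oxygen.

Start with the reactant, `C[C:7](=[O:4])[N:2](C)[SiH2:3]CC#N`. It is an amide with a silyl group on its nitrogen. The carbonyl carbon C7 carries a methyl group, a double bond to O4 and a single bond to N2. N2 has three single bonds: to C7, to its own methyl group and to Si3. It carries no hydrogen. Si3 has four single bonds: one to N2, two to hydrogens, and one to a methylene carbon. That methylene carbon carries the cyano group, so the silicon bears a cyanomethyl group. O4 has C7 as its one neighbour. Neither side of the reaction has a formal charge or a ring as drawn.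

Two further bonds change in the same step. N2-C7 rises to a double bond. C7-O4 drops to a single bond. The list of changing bonds stops there: the two hydrogens on Si3, the cyanomethyl group, the methyl group on C7 and the methyl group on N2 all keep their bonds.

The product is `C/[N:2]=[C:7](\C)[O:4][SiH2:3]CC#N`. New in it are the Si3-O4 single bond and the double bond between N2 and C7. O4 now bridges C7 and Si3, N2 bears C7 and its methyl group, and C7 bears its methyl group, O4 and N2.

Both barriers count from the reactant at its lowest located minimum, at B3LYP-D3(BJ)/def2-SVP in the gas phase, with geometries and harmonic frequencies of that level; in this class one molecule passes through the saddle point. Zero-point energy is what a molecule's vibrations keep at absolute zero; a barrier takes in its change from starting point to saddle point. In electronic energy 12.2 kcal/mol, with zero-point energy 11.8 kcal/mol: this reaction's correction comes to -0.4 kcal/mol. Four in five of 104 counted reactions of the class show a correction from -0.8 kcal/mol to -0.3 kcal/mol, median -0.5 kcal/mol. What to try on a further reaction of the class: take off 0.5 kcal/mol, allow a margin of 0.3 kcal/mol; at least four cases in five stayed inside that. What the median correction gives here, 11.7 kcal/mol, misses the computed 11.8 kcal/mol by 0.1 kcal/mol: inside the margin.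

How often such an estimate holds was counted on some computed cases of the class; for further cases it may hold less often.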